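A: In `CC(C)[C:4]#[N+:5][N-:8][C:3](C1CC1)=[O:6]>>CC(C)[c:4]1[n:5][n:8][c:3](C2CC2)[o:6]1` one bond has to be made, C4-O6, and none has to be broken.

B: And the bonds around it?

A: C3-O6 drops to a single bond and N8-C3 rises to a double bond. C4-N5 is a triple bond on the left and a double bond on the right. The product holds a five-membered ring.

A: The step drawn here, read from left to right, is a ring closure of an N-acyl nitrile imine to a 1,3,4-oxadiazole.

B: How high is the saddle point? And how far does that number depend on the kind of energy and on the starting point of the count?

A: Take the convention for the count: energies are given in electronic energy at ωB97M-V/def2-TZVP//B3LYP-D3(BJ)/def2-SVP in the gas phase and a barrier is counted from the reactant at its lowest located minimum, unless something else is named. On that footing the step has a 5.5 kcal/mol barrier above the reactant at its lowest located minimum, in electronic energy at ωB97M-V/def2-TZVP//B3LYP-D3(BJ)/def2-SVP in the gas phase.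

B: What happens with zero-point energy included?

A: The step then shows a 5.2 kcal/mol barrier above the reactant at its lowest located minimum, in electronic energy with zero-point energy at ωB97M-V/def2-TZVP//B3LYP-D3(BJ)/def2-SVP in the gas phase.

B: And enthalpy?

A: For this kind of energy the calculation finds a 4.6 kcal/mol barrier above the reactant at its lowest located minimum, in enthalpy at ωB97M-V/def2-TZVP//B3LYP-D3(BJ)/def2-SVP in the gas phase.

B: Now free energy, in the harmonic treatment.

A: Here the step has a 6.8 kcal/mol barrier above the reactant at its lowest located minimum, in free energy (harmonic, 1 atm) at ωB97M-V/def2-TZVP//B3LYP-D3(BJ)/def2-SVP in the gas phase.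

B: What does that correction do on its own?

A: Going from electronic energy to free energy (harmonic, 1 atm) at B3LYP-D3(BJ)/def2-SVP in the gas phase raises the barrier, counted from the reactant at its lowest located minimum, by 1.3 kcal/mol.

B: What does the treatment of low modes after Grimme change?

A: Each vibration's entropy is placed between that of a harmonic oscillator and that of a free rotor, and the softer the vibration, the closer it comes to the rotor, while zero-point energy and enthalpy stay harmonic. With this treatment the step has a 6.1 kcal/mol barrier above the reactant at its lowest located minimum, in free energy (low modes after Grimme, 1 atm) at ωB97M-V/def2-TZVP//B3LYP-D3(BJ)/def2-SVP in the gas phase.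

B: And the standard state?

A: On the molar standard state, the harmonic treatment yields a 6.8 kcal/mol barrier above the reactant at its lowest located minimum, in free energy (harmonic, 1 M) at ωB97M-V/def2-TZVP//B3LYP-D3(BJ)/def2-SVP in the gas phase. The treatment after Grimme on that same standard state yields a 6.1 kcal/mol barrier above the reactant at its lowest located minimum, in free energy (low modes after Grimme, 1 M) at ωB97M-V/def2-TZVP//B3LYP-D3(BJ)/def2-SVP in the gas phase.

B: All of these start from the reactant at its lowest located minimum. Is there another place to start?

A: The minimum at the reactant end of the path is a starting point of its own. Counted from there, the step has a 4.3 kcal/mol barrier above the minimum at the reactant end of the path, in electronic energy at ωB97M-V/def2-TZVP//B3LYP-D3(BJ)/def2-SVP in the gas phase.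

B: Where does the step lead?

A: The step has a reaction energy of -39.6 kcal/mol between the minima at the two ends of the path, in electronic energy at ωB97M-V/def2-TZVP//B3LYP-D3(BJ)/def2-SVP in the gas phase.

B: The geometry level shows a reaction energy of -31.5 kcal/mol between the minima at the two ends of the path, in electronic energy at B3LYP-D3(BJ)/def2-SVP in the gas phase.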